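What has to be known first is what stands on the reacting atoms. The step as drawn is `[CH2:7]=[S+:1][O-:8].C/[CH:6]=[CH:3]\c1cccnc1>>C[C@H:6]1[CH2:7][S:1][O:8][C@H:3]1c1cccnc1`. C3 carries the pyridine ring and C6 carries a methyl group, on the two ends of the alkene double bond. On the other partner, C7 is a bare methylene end on S1, and O8 is the other atom on S1. As drawn, from left to right, this step is a 1,3-dipolar cycloaddition of a sulfine (a thiocarbonyl oxide) to an alkene. C7-C6 and O8-C3 are the new bonds, and a five-membered ring of C3, C6, C7, S1 and O8 closes. C6-C3 and C7-S1 each drop to a single bond.

What could be said before any calculation? The forecaster reasoned that a cis-disubstituted alkene should be somewhat less reactive than a terminal one, since its substituents would eclipse in the transition state. It reasoned that conjugation with the pyridine ring should slightly stabilise the starting alkene. The forecaster judged that both effects would push the barrier up. For the whole step, the forecaster reasoned that the sulfine would be a high-energy species and that a new carbon-carbon bond plus a new carbon-oxygen bond should be strongly favourable. It expected the weak sulfur-oxygen single bond of the ring and the lost conjugation of the alkene to pay some of that back. The forecaster concluded that the step would be clearly downhill but would release no enormous amount.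

Now the barrier itself: how high, and counted from where? Barriers are counted from the separated molecules; unless something else is named they are given in electronic energy, in the gas phase, at ωB97M-V/def2-TZVP//B3LYP-D3(BJ)/def2-SVP. On that footing the climb to the saddle point is a 21.6 kcal/mol barrier in electronic energy above the separated molecules at ωB97M-V/def2-TZVP//B3LYP-D3(BJ)/def2-SVP in the gas phase. The blind forecast of 17.0 kcal/mol for the barrier in electronic energy above the separated molecules at ωB97M-V/def2-TZVP//B3LYP-D3(BJ)/def2-SVP in the gas phase came out 4.6 kcal/mol too low.

What if the count begins elsewhere? The minimum at the reactant end of the path is the complex of the two partners, and it makes a starting point of its own. From that minimum the calculation reaches a 27.7 kcal/mol barrier in electronic energy above the complex of the two partners at ωB97M-V/def2-TZVP//B3LYP-D3(BJ)/def2-SVP in the gas phase. How far apart do the two zeros lie on the level used for the geometries? Counted from the complex of the two partners the barrier in electronic energy at B3LYP-D3(BJ)/def2-SVP in the gas phase is 8.5 kcal/mol higher than counted from the separated molecules. Keep basis-set superposition in mind: with a double-zeta basis, partners that sit close use each other's basis functions, so the complex and the saddle point both come out a few kcal/mol too low relative to the separated molecules.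

How much of a barrier belongs to the method, once the geometries stay fixed? On the geometries optimised at B3LYP-D3(BJ)/def2-SVP, the saddle point's and those of the minima on both sides, the barrier in electronic energy above the separated molecules in the gas phase comes to 10.0 kcal/mol at B3LYP-D3(BJ)/def2-SVP, 17.1 kcal/mol at ωB97X-D/6-311+G(d,p), 22.7 kcal/mol at ωB97X-D/def2-TZVP and 21.6 kcal/mol at ωB97M-V/def2-TZVP. Two of those figures can be set directly against the first. Set against B3LYP-D3(BJ)/def2-SVP, ωB97X-D/6-311+G(d,p)//B3LYP-D3(BJ)/def2-SVP raises the barrier, counted from the separated molecules, by 7.2 kcal/mol, both in electronic energy in the gas phase. Next, set against B3LYP-D3(BJ)/def2-SVP, ωB97X-D/def2-TZVP//B3LYP-D3(BJ)/def2-SVP raises the barrier, counted from the separated molecules, by 12.7 kcal/mol, both in electronic energy in the gas phase.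

What does a surrounding medium do to the barrier? Going from the gas phase to a conductor-like polarizable continuum model of toluene at B3LYP-D3(BJ)/def2-SVP, in electronic energy, moves the barrier, counted from the separated molecules, by 0.5 kcal/mol, which counts as about the same. Next, going from the gas phase to the SMD (solvation model based on density) continuum model of toluene at B3LYP-D3(BJ)/def2-SVP, in electronic energy, moves the barrier, counted from the separated molecules, by 0.3 kcal/mol, which counts as about the same. Then, going from the gas phase to a conductor-like polarizable continuum model of acetonitrile at B3LYP-D3(BJ)/def2-SVP, in electronic energy, moves the barrier, counted from the separated molecules, by 0.8 kcal/mol, which counts as about the same. Finally, going from the gas phase to the SMD (solvation model based on density) continuum model of acetonitrile at B3LYP-D3(BJ)/def2-SVP, in electronic energy, moves the barrier, counted from the separated molecules, by 0.1 kcal/mol, which counts as about the same.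

Where does the step lead, once the saddle point is passed? The path closes with a reaction energy in electronic energy between the minima at the two ends of the path at ωB97M-V/def2-TZVP//B3LYP-D3(BJ)/def2-SVP in the gas phase that comes to -28.9 kcal/mol. Beside it stands a reaction energy in electronic energy between the minima at the two ends of the path at B3LYP-D3(BJ)/def2-SVP in the gas phase that comes to -35.0 kcal/mol. The last figure is a reaction energy in electronic energy between the separate, relaxed molecules of the two sides at ωB97M-V/def2-TZVP//B3LYP-D3(BJ)/def2-SVP in the gas phase that comes to -36.5 kcal/mol. The blind forecast of -30.0 kcal/mol for the reaction energy in electronic energy between the separate, relaxed molecules of the two sides at ωB97M-V/def2-TZVP//B3LYP-D3(BJ)/def2-SVP in the gas phase came out 6.5 kcal/mol too high. The transition state computed for this step is the exo one; the endo one lies lower in energy.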